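Two cyano groups and a methoxy group sit on or next to the reacting atoms of `N#C[c:9]1[cH:8][cH:3]o[cH:2]1.CO/[CH:5]=[CH:1]/C#N>>CO[C@H:5]1[C@@H:2]2O[C@@H:3]([CH:8]=[C:9]2C#N)[C@@H:1]1C#N`. In the five-membered ring of `N#C[c:9]1[cH:8][cH:3]o[cH:2]1` the cyano group sits on C9, and C9 is bonded to C2, one of the two carbons flanking the ring oxygen; the other, C3, is bonded to C8. In `CO/[CH:5]=[CH:1]/C#N` the methoxy group sits on C5 and the second cyano group on C1. The new bonds C3-C1 and C2-C5 form, C1-C5 drops to a single bond, C3-C8 and C9-C2 drop to single bonds, and C8-C9 rises to a double bond. The step drawn here, read from left to right, is a Diels-Alder reaction.

The forecaster reasoned that the cyano group left the ring a poor donor toward an electron-poor alkene. The methoxy group on C5 was expected to compensate in part. The forecaster judged furan a reluctant diene that would pay a price in lost ring stabilization. The forecaster expected a downhill reaction even though the furan ring would lose that stabilization.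

The first question is the height of the climb. Unless something else is named, barriers are counted from the separated molecules and given in electronic energy, in the gas phase, at ωB97M-V/def2-TZVP//B3LYP-D3(BJ)/def2-SVP. The calculation arrives at a barrier that comes to 26.2 kcal/mol in electronic energy above the separated molecules at ωB97M-V/def2-TZVP//B3LYP-D3(BJ)/def2-SVP in the gas phase. The blind forecast of 25.0 kcal/mol for the barrier in electronic energy above the separated molecules at ωB97M-V/def2-TZVP//B3LYP-D3(BJ)/def2-SVP in the gas phase proved 1.2 kcal/mol too low, which counts as a hit.

A second starting point is the complex that the two partners form, and this zero yields a barrier that comes to 30.1 kcal/mol in electronic energy above the complex of the two partners at ωB97M-V/def2-TZVP//B3LYP-D3(BJ)/def2-SVP in the gas phase. The gap between the two zeros can also be read at the level of the geometries. Counted from the complex of the two partners the barrier in electronic energy at B3LYP-D3(BJ)/def2-SVP in the gas phase is 5.4 kcal/mol higher than counted from the separated molecules. One caution: in a basis of this size each partner borrows the other's basis functions once the two are close, which lowers the complex and the transition state by a few kcal/mol against the separated molecules (basis-set superposition).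

The next comparison keeps the geometries fixed and changes only the method for the energy. The barrier in electronic energy above the separated molecules in the gas phase, always with the saddle point and the minima on both sides as optimised at B3LYP-D3(BJ)/def2-SVP, comes to 23.1 kcal/mol at B3LYP-D3(BJ)/def2-SVP, 23.0 kcal/mol at M06-2X/6-31G(d), 22.5 kcal/mol at PBE0-D3(BJ)/def2-TZVP, 25.2 kcal/mol at ωB97X-D/def2-SVP and 26.2 kcal/mol at ωB97M-V/def2-TZVP. Taking the levels one at a time, from B3LYP-D3(BJ)/def2-SVP to M06-2X/6-31G(d)//B3LYP-D3(BJ)/def2-SVP the barrier, counted from the separated molecules, moves by 0.1 kcal/mol: the two values count as about the same; both barriers are in electronic energy in the gas phase. Next in line, from B3LYP-D3(BJ)/def2-SVP to PBE0-D3(BJ)/def2-TZVP//B3LYP-D3(BJ)/def2-SVP the barrier, counted from the separated molecules, moves by 0.6 kcal/mol: the two values count as about the same; both barriers are in electronic energy in the gas phase. In the third comparison, from B3LYP-D3(BJ)/def2-SVP to ωB97X-D/def2-SVP//B3LYP-D3(BJ)/def2-SVP the barrier, counted from the separated molecules, rises by 2.1 kcal/mol; both barriers are in electronic energy in the gas phase.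

Continuum media come next. The barrier, counted from the separated molecules, rises by 1.1 kcal/mol on the way from the gas phase into a conductor-like polarizable continuum model of acetonitrile, at B3LYP-D3(BJ)/def2-SVP, in electronic energy. With the second model of that solvent, the barrier, counted from the separated molecules, moves by 0.4 kcal/mol on the way from the gas phase into the SMD (solvation model based on density) continuum model of acetonitrile, at B3LYP-D3(BJ)/def2-SVP, in electronic energy: the two values count as about the same. Turning to the other solvent, the barrier, counted from the separated molecules, moves by 0.6 kcal/mol on the way from the gas phase into a conductor-like polarizable continuum model of toluene, at B3LYP-D3(BJ)/def2-SVP, in electronic energy: the two values count as about the same. In its companion model, the barrier, counted from the separated molecules, moves by 0.7 kcal/mol on the way from the gas phase into the SMD (solvation model based on density) continuum model of toluene, at B3LYP-D3(BJ)/def2-SVP, in electronic energy: the two values count as about the same.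

What remains is where the step leads. The step has a reaction energy that comes to -6.9 kcal/mol in electronic energy between the separate, relaxed molecules of the two sides at ωB97M-V/def2-TZVP//B3LYP-D3(BJ)/def2-SVP in the gas phase. The blind forecast of -10.0 kcal/mol for the reaction energy in electronic energy between the separate, relaxed molecules of the two sides at ωB97M-V/def2-TZVP//B3LYP-D3(BJ)/def2-SVP in the gas phase proved 3.1 kcal/mol too low. The path shows a reaction energy that comes to -2.9 kcal/mol in electronic energy between the minima at the two ends of the path at ωB97M-V/def2-TZVP//B3LYP-D3(BJ)/def2-SVP in the gas phase. The same path carries a reaction energy that comes to 4.0 kcal/mol in electronic energy between the minima at the two ends of the path at B3LYP-D3(BJ)/def2-SVP in the gas phase.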